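`C[S:5][O:4][CH2:6][C:7]#[C:8]C1CCC1`

C8-S5 and C6-O4 are the two bonds at stake in `C[S:5][O:4][CH2:6][C:7]#[C:8]C1CCC1>>C[S@:5](=[O:4])[C:8](C1CCC1)=[C:7]=[CH2:6]`.

As drawn, from left to right, this step is a [2,3]-sigmatropic rearrangement of a propargylic sulfenate to an allenyl sulfoxide.

What is the molecule on the left? Its sulfur, S5, carries a methyl group and a single bond to O4. O4 is bonded to C6, a methylene carbon, and C6 is bonded to C7. C7 and C8 share a triple bond, and C8 bears a cyclobutyl group.

What is the molecule on the right? S5 holds the methyl group, O4 through a double bond, and C8, and it is drawn with a defined configuration. C8 bears the cyclobutyl group and a double bond to C7. C7 has a second double bond, to C6, a methylene end with two hydrogens.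

Which bonds are new, and which are gone? C8-S5 forms, joining the sulfur to the alkyne carbon that bears the cyclobutyl group. C6-O4 breaks, and C6 has no oxygen on the product side.

What of the atoms joined on both sides? O4-S5 rises to a double bond. C7-C6 rises to a double bond. C8-C7, a triple bond on the left, is a double bond on the right.

At the transition state, S5, O4, C6, C7 and C8 form a ring of five atoms.

Both levels are run on one set of geometries, from B3LYP-D3(BJ)/def2-SVP; all energies are electronic energies in the gas phase; a reaction energy is the difference between the reactant and the product, each at its lowest located minimum. This step's reaction energy reads -0.1 kcal/mol at M06-2X/def2-TZVP and -3.3 kcal/mol at ωB97M-V/def2-TZVP, a shift of -3.2 kcal/mol. Among the 138 steps counted for this class, the shift has a median of -2.6 kcal/mol, eight of ten from -3.4 kcal/mol to -1.9 kcal/mol; this step, one of those counted, lies inside that span. On a further step of the class, its reaction energy at M06-2X/def2-TZVP less 2.6 kcal/mol stands for the one at ωB97M-V/def2-TZVP, allowing 0.8 kcal/mol, that span's farthest reach from its median; the margin is on the shift between the two levels alone, not on how accurate either level is. On this step: -0.1 kcal/mol less 2.6 kcal/mol gives -2.7 kcal/mol, against -3.3 kcal/mol at ωB97M-V/def2-TZVP, 0.6 kcal/mol away, inside the margin; without the median shift the two values lie 3.2 kcal/mol apart.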